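Let us put the step on the board: `C[N-:6][N+:8]#[C:9]c1ccc([N+](=O)[O-])cc1.[CH2:2]=[O:5]>>C[N:6]1[N:8]=[C:9](c2ccc([N+](=O)[O-])cc2)[O:5][CH2:2]1`. We start with what sits around the reacting atoms. A methyl group stands on N6, which carries the formal negative charge. N8, with the formal positive charge, has no substituent and lies between N6 and C9. C9 bears a benzene ring with a nitro group at the position opposite. On the other side, C2 carries only two hydrogens, and O5 is bound to C2 alone.

The step drawn here, read from left to right, is a 1,3-dipolar cycloaddition of a nitrile imine to a carbonyl group. To keep the two molecules apart, partner A is `C[N-:6][N+:8]#[C:9]c1ccc([N+](=O)[O-])cc1`, which bears N6, N8 and C9, and partner B is `[CH2:2]=[O:5]`, which bears C2 and O5. Two bonds must form, C9-O5 and N6-C2. O5-C2 drops to a single bond, and C9-N8, drawn triple on the left, stands double on the right. The product is a ring of five atoms. That much the drawing tells us, and it leaves several questions open. How long are the new bonds at the saddle point? How far have they come? Which partner gives up electrons? What does it cost to bend each molecule into shape?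

We take the geometry to begin with. The saddle point shows lengths of 2.21 Å for C9-O5 and 2.11 Å for N6-C2 at the transition state. For what follows, by bond order is meant the Wiberg bond order in the IAO basis, by charge the IAO charge, at B3LYP-D3(BJ)/def2-SVP. In those terms, the bond order of C9-O5 at the transition state, 0.19, is smaller than that of N6-C2, 0.33. How far is that on the road to the product? The two forming bonds have made 24% of their change in bond order on average at the transition state, and the saddle point is early. And the bonds already present in the two partners? At this point we find C9-N8 with a bond order of 2.11 at the transition state, O5-C2 with a bond order of 1.64 and N6-N8 with a bond order of 1.38. Does the path pause anywhere on the way? In the calculation, the path runs in one stage.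

Now for the direction of electron flow. Which way does charge move? Partner A has given up 0.18 e of charge at the transition state, and partner B has taken up 0.18 e of charge at the transition state. And the frontier orbitals? The gap from the HOMO of partner A to the LUMO of partner B at B3LYP-D3(BJ)/def2-SVP, 4.7 eV, and the gap from the HOMO of partner B to the LUMO of partner A at B3LYP-D3(BJ)/def2-SVP, 4.6 eV, are about the same.

Next we turn to the energies. Unless something else is named, an energy here is an electronic energy at ωB97M-V/def2-TZVP on geometries from B3LYP-D3(BJ)/def2-SVP in the gas phase, and a barrier is counted from the separated molecules. What does the bending cost? The electronic distortion energy of partner B at B3LYP-D3(BJ)/def2-SVP in the gas phase, 4.1 kcal/mol, is smaller than that of partner A, 13.3 kcal/mol. Against that bill stands an electronic interaction energy of -20.7 kcal/mol between the two distorted partners at the transition state at B3LYP-D3(BJ)/def2-SVP in the gas phase. How high is the barrier, then? The calculation gives a barrier of -1.6 kcal/mol in electronic energy above the separated molecules at ωB97M-V/def2-TZVP//B3LYP-D3(BJ)/def2-SVP in the gas phase. Beside it stands a barrier of 5.7 kcal/mol in electronic energy above the complex of the two partners at ωB97M-V/def2-TZVP//B3LYP-D3(BJ)/def2-SVP in the gas phase. The separated molecules first bind to a complex that lies 7.3 kcal/mol below them; the saddle point lies above that complex and below the separated molecules: hence the minus sign. Where does the step end? The ledger for the whole step closes with a reaction energy in electronic energy between the separate, relaxed molecules of the two sides at ωB97M-V/def2-TZVP//B3LYP-D3(BJ)/def2-SVP in the gas phase that comes to -66.8 kcal/mol.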